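How high is the barrier of this step, and where on the path does its transition state sit: `C[S@@:7]([CH2:4][CH:5]=[CH2:6])=[N:1]S(=O)(=O)C1OCCO1>>C[S:7][N:1](S(=O)(=O)C1OCCO1)[CH2:6][CH:5]=[CH2:4]`?

The first thought of a forecaster looking at these structures would be that the step should release a lot of energy. The forecaster reasoned that a weak, polarized sulfur-nitrogen bond and a sulfur-carbon bond were being traded for a strong carbon-nitrogen bond.

The step drawn here, read from left to right, is a [2,3] rearrangement of an allyl sulfilimine to an N-allyl sulfenamide.

Let us read the drawing slowly. In the reactant, S7 carries a methyl group, the allyl arm through C4, and a double bond to N1, and N1 carries the sulfonyl group. The allyl arm runs from C4 through C5 to C6, with its double bond between C5 and C6. On the way to the product C6-N1 forms and C4-S7 breaks, so the allyl arm ends up held by its other end. C5-C4 rises to a double bond, and C6-C5 and S7-N1 each drop to a single bond. Sulfur stays joined to nitrogen and keeps its methyl group.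

Now back to the reasoning from the structures. The forecaster reasoned that the sulfur-carbon bond to the allylic carbon was weak and that the allyl arm was well set up for the shift. It assumed that the sulfonyl group would make the nitrogen less basic and raise the barrier slightly. It also thought that the same group would stabilize the negative charge on nitrogen, but mistook that charge for a developing one, when it is already present in the sulfilimine and diminishes as C6-N1 forms. For the two changing bonds, the forecaster pictured a transition state with both partial bonds long. The forecaster concluded that the transition state should be early, because the step should be strongly exothermic and the allyl fragment should still look mostly like the reactant.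

With that in mind, let us go through the calculation one item at a time, beginning with the saddle point itself. The optimised structure has a single imaginary frequency of 238i cm-1, and the path runs in one stage.

Take the new bond. It ends up with a C6-N1 distance of 1.47 Å at the product end of the path, and the transition state has a C6-N1 distance of 2.34 Å at the transition state. The forecast of 2.30 Å for C6-N1 came out 0.04 Å too short, which counts as a hit.

Now the breaking bond. It starts from a C4-S7 distance of 1.89 Å at the reactant end of the path, and the transition state has a C4-S7 distance of 2.44 Å at the transition state. The forecast of 2.40 Å for C4-S7 came out 0.04 Å too short, which counts as a hit.

Next comes the energy. What follows is electronic energy at ωB97M-V/def2-TZVP on geometries from B3LYP-D3(BJ)/def2-SVP in the gas phase, with each barrier counted from the minimum at the reactant end of the path, wherever nothing else is named. The step has a barrier of 20.0 kcal/mol at ωB97M-V/def2-TZVP//B3LYP-D3(BJ)/def2-SVP in the gas phase, in electronic energy, above the minimum at the reactant end of the path. The blind forecast of 20.0 kcal/mol for the barrier in electronic energy above the minimum at the reactant end of the path at ωB97M-V/def2-TZVP//B3LYP-D3(BJ)/def2-SVP in the gas phase came out exactly right, which counts as a hit. The step as a whole comes with a -17.6 kcal/mol reaction energy at ωB97M-V/def2-TZVP//B3LYP-D3(BJ)/def2-SVP in the gas phase, in electronic energy, between the minima at the two ends of the path.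

That leaves your second question, and for it we look at the bonds themselves. Here bond orders are Wiberg bond orders in the IAO basis and charges are IAO charges, at B3LYP-D3(BJ)/def2-SVP. The calculation finds a bond order of 0.27 for C6-N1 at the transition state and a bond order of 0.37 for C4-S7. Within the allyl arm it has a bond order of 1.43 for C5-C4 and a bond order of 1.54 for C6-C5. C6-N1 makes up 62% of the stretching of the two forming and breaking bonds in the imaginary mode, and C4-S7 makes up 38% of the stretching of the two forming and breaking bonds in the imaginary mode. C6-N1 stands at 27% of its change in bond order at the transition state, and C4-S7 stands at 54% of its change in bond order. The two forming and breaking bonds have made 41% of their change in bond order on average. The blind forecast that the transition state would be early does not hold: the transition state is central.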